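Which bonds have to be made and which broken, label by label, in `C[C:1]#[N+:2][N-:5]/[CH:4]=[N:9]/c1cccc(Cl)c1>>C[c:1]1[n:2][n:5][cH:4][n:9]1-c1cccc(Cl)c1`? As drawn, from left to right, this step is a ring closure of an N-imidoyl nitrile imine to a 4H-1,2,4-triazole. C1-N9 is the new bond, and it closes the ring. No bond is lost outright.

What is the molecule on the left? It is an open chain with two formal charges. C1 carries a methyl group and is triply bonded to N2, which bears the positive charge. N5, bonded to N2, bears the negative charge and is singly bonded to C4. C4 holds one hydrogen and is doubly bonded to N9, and N9 carries a phenyl ring with chlorine in the meta position.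

What is the molecule on the right? It is an uncharged five-membered ring of C1, N2, N5, C4 and N9, the triazole.

Which of the drawn bonds change their order? C4-N9 drops to a single bond. N5-C4 rises to a double bond. C1-N2, triple on the left, is a double bond in the ring.

What sits at the two ends of the new bond? C1 is a ring carbon with the methyl group on it. N9 is a ring nitrogen with three bonds, the third to the chlorophenyl group.

A reaction energy is the difference between the reactant and the product, each at its lowest located minimum; the energies are electronic, in the gas phase; one set of geometries, optimised at B3LYP-D3(BJ)/def2-SVP, serves both levels. At B3LYP-D3(BJ)/def2-SVP this step's reaction energy is -47.9 kcal/mol; at B3LYP-D3(BJ)/def2-TZVP it is -46.9 kcal/mol: a shift of +1.0 kcal/mol. Within the class, over 65 counted steps, the shift has a median of +1.7 kcal/mol, eight of ten from +1.0 kcal/mol to +2.2 kcal/mol; this step is among those counted and lies at the lower end of that span. With a further step of this class in hand, add 1.7 kcal/mol to the value at B3LYP-D3(BJ)/def2-SVP, and the result estimates that step's reaction energy at B3LYP-D3(BJ)/def2-TZVP, usually to within 0.7 kcal/mol (how far that span reaches from its median); the margin tells how well the one level can stand in for the other in this class, not how accurate either is. On this step: -47.9 kcal/mol plus 1.7 kcal/mol gives -46.2 kcal/mol, against -46.9 kcal/mol at B3LYP-D3(BJ)/def2-TZVP; the difference, 0.7 kcal/mol, is inside the margin; taken over unchanged, the value at B3LYP-D3(BJ)/def2-SVP would lie 1.0 kcal/mol from the one at B3LYP-D3(BJ)/def2-TZVP.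

How often such an estimate holds was counted on some computed cases of the class; for further cases it may hold less often.

B3LYP-D3(BJ)/def2-TZVP puts this step's reaction energy too high: on the same geometries ωB97M-V/def2-TZVP gives -55.6 kcal/mol.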